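`C[C:8]1([NH:9][CH:4]=O)NC[CH2:3]1`

Groups at the reacting atoms, as drawn: C8 carries a methyl group, a ring nitrogen and the side-chain nitrogen N9, with the methylene C3 as its fourth neighbour. N9 bears one hydrogen and the formyl carbon C4, and C4 bears a hydrogen and a doubly bonded oxygen. The step with its labels: `C[C:8]1([NH:9][CH:4]=O)NC[CH2:3]1>>[H]/[N:9]=[C:8](/C)NC[CH2:3][CH:4]=O`.

The class of this step gathers steps that start from one molecule, drawn from two public data sets and recomputed alike, in each of which, as here, a carbon-carbon bond forms, a carbon-carbon bond breaks, a carbon-nitrogen bond breaks and a carbon-nitrogen single bond becomes a double bond. Membership goes by the changing bonds and by which of them share an atom, not by what else the molecule bears; the largest member has 10 non-hydrogen atoms.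

The reactant is an azetidine with a formamide side chain attached through N9. Its four-membered ring is made up of C8, the ring nitrogen, a second methylene and C3. C3-C8 breaks, and that opens the ring. C4-N9 breaks, and that separates the formyl carbon from the side-chain nitrogen. C3-C4 forms as the new bond. C8-N9 rises to a double bond. At the saddle point the reacting atoms C3, C4, N9 and C8 form a ring of four atoms. The product is an open chain with two new functional groups at its ends: an amidine at C8, where N9 now bears only its hydrogen beside the double bond, and an aldehyde at C4, now bound to C3.

Both barriers are electronic energies in the gas phase, counted from the minimum at the reactant end of the path, on geometries from B3LYP-D3(BJ)/def2-SVP. This step's barrier is 76.0 kcal/mol at B3LYP-D3(BJ)/def2-SVP and 75.6 kcal/mol at ωB97M-V/def2-TZVP: it moves by -0.4 kcal/mol. The class's own record, 162 steps computed alike: a median move of +2.0 kcal/mol, eight of ten from -2.4 kcal/mol to +4.5 kcal/mol: this step lies inside that span. A median move of +2.0 kcal/mol is less than the scatter around it: the allowance counts for more than the median; the barrier at ωB97M-V/def2-TZVP of a next step computed alike is estimated by its barrier at B3LYP-D3(BJ)/def2-SVP with the class's median added, give or take 4.4 kcal/mol: of the steps counted, eight of ten or more bear that out. This step's own barriers, 76.0 kcal/mol at B3LYP-D3(BJ)/def2-SVP and 75.6 kcal/mol at ωB97M-V/def2-TZVP, differ by 0.4 kcal/mol; the class's median added gives a sum of 78.0 kcal/mol, 2.4 kcal/mol away: within the allowance; for this one step adding the median widens the miss. This step is itself among the 162 steps counted.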